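How high is the barrier of this step, and where does the step end?

The drawing to work from: `C[O:6][C:3][CH2:5]c1c(F)c(F)c(F)c(F)c1F>>C[O:6]/[CH:3]=[CH:5]\c1c(F)c(F)c(F)c(F)c1F`.

The step drawn here, read from left to right, is a 1,2-shift of hydrogen in a singlet carbene.

Reading the left side atom by atom: C3 has two drawn neighbours, O6 and C5, and carries no hydrogen. O6 bears a methyl group. C5 bears two hydrogens, one of them H5, and a ring with five fluorine atoms on it. On the right side, C3 carries the former H5, and C5 keeps its other hydrogen and the ring. So H5-C5 breaks, H5-C3 forms, and C5-C3 rises to a double bond. The methoxy group stays on C3 and the ring stays on C5, so each reacting carbon carries one of these substituents.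

Open questions for the saddle point: how long are the two bonds to H5 there, how far has each moved toward its product value, and does charge shift between the two carbons? And what about O6-C3, drawn single on both sides?

In the calculation, the saddle point has 1.31 Å for H5-C3 and 1.36 Å for H5-C5 at the transition state. For comparison, the two ends of the path hold H5-C5 measuring 1.11 Å at the reactant end of the path and H5-C3 measuring 1.10 Å at the product end of the path.

A note to self on terms: by bond order is meant the Wiberg bond order in the IAO basis, by charge the IAO charge, at B3LYP-D3(BJ)/def2-SVP. The saddle point carries H5-C3 with a bond order of 0.47 at the transition state and H5-C5 with a bond order of 0.42. H5-C3 has covered 49% of the way to its product bond order, and H5-C5 has covered 53% of the way to its product bond order. The two forming and breaking bonds have made 51% of their change in bond order on average. As for where it lies between the two ends, the transition state is central. The path runs in one stage.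

The carbon-carbon link and the oxygen link at that point: the optimised structure has C5-C3 with a bond order of 1.44 at the transition state and O6-C3 with a bond order of 1.19.

Now the charge question. For the carbon that gives up H5, the calculation sets -0.28 e on C5 at the reactant end of the path beside -0.17 e on C5 at the transition state. For the carbon that takes H5, the pair is -0.04 e on C3 at the reactant end of the path and -0.12 e on C3 at the transition state.

Back to the opening question, then. Unless something else is named, an energy here is an electronic energy with zero-point energy at ωB97X-D/def2-SVP on geometries from B3LYP-D3(BJ)/def2-SVP in the gas phase and a barrier is counted from the reactant at its lowest located minimum. The computed height of the step is a 22.5 kcal/mol barrier in electronic energy with zero-point energy above the reactant at its lowest located minimum at ωB97X-D/def2-SVP//B3LYP-D3(BJ)/def2-SVP in the gas phase. The step ends with a -40.1 kcal/mol reaction energy in electronic energy with zero-point energy between the reactant and the product, each at its lowest located minimum at ωB97X-D/def2-SVP//B3LYP-D3(BJ)/def2-SVP in the gas phase.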